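Student: How close can someone get to the barrier and the two bond lengths of this step from the structures alone?

Tutor: Begin with what the forecaster could see: the structures, the bonds that change, the level and the medium. It could see no number of the calculation. Here is the step as drawn: `c1(cc(C#N)[c:4]([Cl:6])nc1NCCC1CCN(Cc2ccccc2)CC1)C#N.[n-:7]1nccc1>>C1C(CCN(C1)Cc1ccccc1)CCNc1c(C#N)cc(C#N)[c:4](n1)-[n:7]1cccn1.[Cl-:6]`. In kind, the step is an attack by an anionic nucleophile at a halogen-bearing aromatic carbon. In the substrate C4 carries Cl6. In the product C4 carries N7 of the pyrazole ring, and chloride is the second product. So C4-N7 forms and C4-Cl6 breaks.

Now follow the forecaster's thinking. The forecaster reasoned that C4 was strongly activated. It argued that the ring nitrogen and the two cyano groups could carry the negative charge as N7 added. The forecaster thought the amino group would temper this activation only a little. The forecaster expected the anion to bind tightly to the ring, and it reasoned that this binding would keep the barrier from vanishing. The forecaster judged the pyrazolide a delocalised, fairly soft anion. Giving up the binding and twisting the pyrazole ring should cost some energy. For the transition state, the forecaster expected N7 to stand inside its contact distance and clearly beyond its final bond length. It expected C4-Cl6 to be stretched, since the ring would absorb much of the charge and chloride would depart readily. The forecaster guessed one value for the barrier and one for each of the two lengths.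

Now for the calculation. Gas-phase electronic energy is meant, counted from the two partners' complex, if nothing else is said. A neural network potential named OrbMol v2 supplied both geometries and energies.

The step as a whole shows a reaction energy of -32.4 kcal/mol from one end of the path to the other, with the products together as one complex. Its saddle point carries a barrier that comes to 7.4 kcal/mol. The blind guess of 9.0 kcal/mol for the barrier ended up 1.6 kcal/mol too high. A single initial conformer lies behind the barrier.

Next, look at the two bonds on C4. The charges and the Wiberg bond orders stem from GFN2-xTB. The saddle point has C4-N7 with a bond order of 0.29 at the transition state beside C4-Cl6 with a bond order of 0.94.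

Now the length of the new bond. The product shows a C4-N7 length of 1.39 Å at the path's end, and the saddle point shows C4-N7 at 2.14 Å at the saddle point. The forecast of 1.98 Å for C4-N7 ended up 0.16 Å too short.

Then the bond to Cl6. The reactant side has C4-Cl6 at 1.74 Å in the path's first minimum, and the saddle point has C4-Cl6 of length 1.75 Å in the transition state. The guess of 1.95 Å for C4-Cl6 lay 0.20 Å too long. The potential approximates ωB97M-V in def2-TZVPD. To agree with DFT on steps of this kind, the energy of the saddle point was lowered by three tenths of a kcal/mol.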